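`COC(=O)[C@@:7]12[C@H](OC)[C@H](C)[C@@H:3]([CH:6]=[CH:2]1)[O:8][C:5]2=O`

C7 carries the ester group and is bonded to the ring carbon with the methoxy group. C3 is bonded to the ring carbon with the methyl group. C5 is a carbonyl carbon bonded to C7 and to O8, and O8 is bonded to C3, so that unit bridges the ring. C2 and C6 hold the ring's double bond. The whole step as drawn: `COC(=O)[C@@:7]12[C@H](OC)[C@H](C)[C@@H:3]([CH:6]=[CH:2]1)[O:8][C:5]2=O>>COC(=O)[C:7]1=[CH:2][CH:6]=[CH:3][C@@H](C)[C@H]1OC.O=[C:5]=[O:8]`.

The step drawn here, read from left to right, is a retro-Diels-Alder loss of carbon dioxide from the bicyclic adduct of a 2-pyrone and an alkene.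

Reading the two sides, two bonds break, C7-C5 and C3-O8, and C5 leaves with O8 as carbon dioxide. In the ring, C7-C2 and C6-C3 rise to double bonds, and C2-C6 drops to a single bond, while in the leaving unit C5-O8 rises to a double bond.

Before any numbers, the forecast. The forecaster reasoned that the barrier would be paid for by bond stretching, with no new sigma bond made. It expected the small linear molecule and the loss of the bicyclic cage to repay that cost. The forecaster reasoned that the conjugated diene with its ester group should help too. It concluded that the reaction would run downhill in electronic energy.

Convention for these notes: energies are given in electronic energy at ωB97M-V/def2-TZVP//B3LYP-D3(BJ)/def2-SVP in the gas phase, unless something else is named, and a barrier is counted from the reactant at its lowest located minimum. The climb to the saddle point comes out as a barrier of 35.4 kcal/mol in electronic energy above the reactant at its lowest located minimum at ωB97M-V/def2-TZVP//B3LYP-D3(BJ)/def2-SVP in the gas phase. The blind forecast of 32.0 kcal/mol for the barrier in electronic energy above the reactant at its lowest located minimum at ωB97M-V/def2-TZVP//B3LYP-D3(BJ)/def2-SVP in the gas phase came out 3.4 kcal/mol too low.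

Next come the other kinds of energy for the same saddle point. Zero-point energy is the vibrational energy a molecule keeps even in its lowest state. With that term included, the calculation has a barrier of 33.0 kcal/mol in electronic energy with zero-point energy above the reactant at its lowest located minimum at ωB97M-V/def2-TZVP//B3LYP-D3(BJ)/def2-SVP in the gas phase. Enthalpy comes next, with a barrier of 33.3 kcal/mol in enthalpy above the reactant at its lowest located minimum at ωB97M-V/def2-TZVP//B3LYP-D3(BJ)/def2-SVP in the gas phase. Free energy at the molar standard state brings a barrier of 32.9 kcal/mol in free energy (harmonic, 1 M) above the reactant at its lowest located minimum at ωB97M-V/def2-TZVP//B3LYP-D3(BJ)/def2-SVP in the gas phase. For the low modes after Grimme, I note a barrier of 32.8 kcal/mol in free energy (low modes after Grimme, 1 M) above the reactant at its lowest located minimum at ωB97M-V/def2-TZVP//B3LYP-D3(BJ)/def2-SVP in the gas phase.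

Now the level, holding the geometries fixed. On the geometries optimised at B3LYP-D3(BJ)/def2-SVP, the saddle point's and those of the minima on both sides, the barrier in electronic energy above the reactant at its lowest located minimum in the gas phase comes to 28.3 kcal/mol at B3LYP-D3(BJ)/def2-SVP, 35.5 kcal/mol at M06-2X/def2-TZVP, 33.3 kcal/mol at PBE0-D3(BJ)/def2-SVP, 32.4 kcal/mol at PBE0-D3(BJ)/def2-TZVP and 35.4 kcal/mol at ωB97M-V/def2-TZVP.

Solvent goes last. Going from the gas phase to the SMD (solvation model based on density) continuum model of acetonitrile at B3LYP-D3(BJ)/def2-SVP, in electronic energy, moves the barrier, counted from the reactant at its lowest located minimum, by 0.5 kcal/mol, which counts as about the same. Going from the gas phase to the SMD (solvation model based on density) continuum model of toluene at B3LYP-D3(BJ)/def2-SVP, in electronic energy, moves the barrier, counted from the reactant at its lowest located minimum, by 0.1 kcal/mol, which counts as about the same.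

One question remains: where does the step lead? The step ends with a reaction energy of -13.7 kcal/mol in electronic energy between the minima at the two ends of the path at ωB97M-V/def2-TZVP//B3LYP-D3(BJ)/def2-SVP in the gas phase. The step also shows a reaction energy of -8.6 kcal/mol in electronic energy between the separate, relaxed molecules of the two sides at ωB97M-V/def2-TZVP//B3LYP-D3(BJ)/def2-SVP in the gas phase. The blind forecast of -9.0 kcal/mol for the reaction energy in electronic energy between the separate, relaxed molecules of the two sides at ωB97M-V/def2-TZVP//B3LYP-D3(BJ)/def2-SVP in the gas phase came out 0.4 kcal/mol too low, which counts as a hit.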